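`Br[C:6]([CH:1]=[CH2:5])=[CH2:9].CC(C)[CH:7]=[O:3]>>CC(C)[C@@H:7]1[CH2:5][CH:1]=[C:6](Br)[CH2:9][O:3]1`

`Br[C:6]([CH:1]=[CH2:5])=[CH2:9].C1CC1[CH:7]=[O:3]>>Br[C:6]1=[CH:1][CH2:5][C@H:7](C2CC2)[O:3][CH2:9]1`

The two reactions shown share their class: either one, taken from left to right as drawn, is a hetero-Diels-Alder reaction of a diene with a heterodienophile.

The single change between the two structures lies in the aldehyde: the isopropyl member carries an isopropyl group on C7, and the cyclopropyl member carries a cyclopropyl group there. The left-hand side of each reaction holds two molecules. One is the diene common to both members, with double bonds C5-C1 and C6-C9 joined through C1-C6 and a bromine on C6. The other is the aldehyde, whose carbonyl group is C7-O3. The right-hand side of each reaction holds one molecule, a six-membered ring of the atoms O3, C7, C5, C1, C6 and C9. Two bonds form, C5-C7 and C9-O3, and they close this ring. C5-C1, C6-C9 and C7-O3 each drop to a single bond, and C1-C6 rises to a double bond, the one double bond of the ring. The changed group stands directly on C7, an atom whose bonds change, on both sides of each reaction. On the left-hand side, C7 is the carbonyl carbon; on the right-hand side, it is the ring carbon bonded to C5 and O3.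

Reaction energies are ranked with their signs, the more negative being the lower, and not ranked at 1.0 kcal/mol or less apart; one definition serves both members: right-hand side less left-hand side, taken between the separate, relaxed molecules of the two sides; structures are not part of the comparison: reactants and products are the gas-phase ones in both media; the reaction energies compared are electronic ones, from the single level B3LYP-D3(BJ)/def2-SVP.

In the gas phase, -27.4 kcal/mol is computed as the reaction energy of the isopropyl member, -24.2 kcal/mol as that of the cyclopropyl member; the difference comes to 3.2 kcal/mol, and the lower value belongs to the isopropyl member.

The reaction energies in a conductor-like polarizable continuum model of acetonitrile are -24.5 kcal/mol (the isopropyl member) and -21.9 kcal/mol (the cyclopropyl member); the two differ by 2.6 kcal/mol, with the isopropyl member the lower.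

The difference, the cyclopropyl member's reaction energy less the isopropyl member's, is what a formal exchange would cost or give: the cyclopropyl member's reaction forwards together with the isopropyl member's backwards.

From the gas phase to the conductor-like model of acetonitrile, +2.9 kcal/mol is the shift of the isopropyl member's reaction energy and +2.3 kcal/mol that of the cyclopropyl member's; that takes the difference from +3.2 kcal/mol to +2.6 kcal/mol: a change of 0.6 kcal/mol.

In this class, where 479 pairs of 470 reactions are counted, this change of medium shifts a reaction energy by 2.1 kcal/mol and the difference within a pair by 0.6 kcal/mol, median sizes; in eight pairs out of ten the difference changes by at most 1.3 kcal/mol; 337 pairs can be ranked in the gas phase, and in the conductor-like model of acetonitrile the ranking is unchanged in 318, reversed in 1 and lost, as too close, in 18; this pair was itself counted.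

For a pair of the class that was not counted, the difference in the gas phase is kept as the estimate in the conductor-like model of acetonitrile, with 1.3 kcal/mol either way covering eight cases out of ten; the ranking is kept in 318 of 337 ranked pairs; for a single reaction energy the median shift is 2.1 kcal/mol, two times the difference's 0.6 kcal/mol or more; the accuracy of the continuum model is not what these counts test.

This pair: a change of 0.6 kcal/mol in the difference, within the 1.3 kcal/mol that covers eight pairs in ten; the ranking is the same both times: the isopropyl member lies lower in the gas phase and in the conductor-like model of acetonitrile.

How often such an estimate holds was counted on some computed cases of the class; for further cases it may hold less often.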